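Bonds to make and break in `N[C@@H:2]([CH2:1]O)[CH:5]1O[O:4]1>>N[C@@H:2]1[O:4]O[C@H:5]1[CH2:1]O`: C5-C1 and C2-O4 form, C2-C1 and C5-O4 break. A carbon-carbon bond forms, a carbon-oxygen bond forms, a carbon-carbon bond breaks and a carbon-oxygen bond breaks: this pattern the step shares with the other members of its class, steps that start from one molecule, all from two public data sets, all recomputed at one level. The sorting looks at the changing bonds and at which of them share an atom, at nothing beyond in the molecule; the members hold up to 10 non-hydrogen atoms.

Now the reactant, one molecule with one ring. That ring is three-membered: C5, O4 and a second oxygen that carries no label. O4 is bonded to C5 and to that unlabelled oxygen, and to nothing else. C5 bears one hydrogen and, outside the ring, C2. C2 is a drawn stereocentre with four different substituents: an amino group, a hydrogen, C5 and C1. C1 is a methylene carbon with a hydroxyl group, which makes it a hydroxymethyl group on C2. Note for later: at the saddle point the reacting atoms C1, C2, C5 and O4 form a ring of four atoms. The product has a new four-membered ring made of C2, O4, the unlabelled oxygen and C5, with its two oxygens adjacent. C2 now bears the amino group, a hydrogen and O4. C5 now bears the hydroxymethyl group, a hydrogen and the unlabelled oxygen, and it is drawn as a stereocentre too.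

Both barriers count from the minimum at the reactant end of the path, at B3LYP-D3(BJ)/def2-SVP in the gas phase, with geometries and harmonic frequencies of that level; in this class one molecule passes through the saddle point. A barrier with zero-point energy is the electronic barrier plus the change in the energy that vibrations retain at absolute zero. The electronic barrier of this step, 65.0 kcal/mol, becomes 62.1 kcal/mol with zero-point energy: the correction amounts to -2.9 kcal/mol. The class is counted over 92 steps: their median correction is -4.3 kcal/mol, and four in five of them fall between -5.2 kcal/mol and -3.1 kcal/mol; the step told here lies over that range. An estimate for a further step of the class: its electronic barrier with 4.3 kcal/mol taken off, give or take 1.2 kcal/mol; at least four counted steps in five bear that out. Tried on this step: 65.0 kcal/mol with 4.3 kcal/mol taken off comes to 60.7 kcal/mol; the calculation gives 62.1 kcal/mol: 1.4 kcal/mol off, outside the margin.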